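Here is the step on the board: `COC[C@@H:4](C)[CH2:2][O:7][CH:8]=[O:6]>>COC[C:4](C)=[CH2:2].[O:7]=[CH:8][OH:6]`. As drawn, from left to right, this step is an ester pyrolysis (syn elimination of an acid from a carboxylic or carbonic ester). Which bonds have to be made and broken? H4-O6 is the new bond on the product side, and H4-C4 and C2-O7 are gone: H4 passes from C4 to O6, and C2 parts from O7. What stands on each side? On the left you have one molecule, the formate ester `COC[C@@H:4](C)[CH2:2][O:7][CH:8]=[O:6]`. On the right you have two, the alkene `[CH2:2]=[C:4](C)COC` and formic acid `[O:7]=[CH:8][OH:6]`. What happens to the remaining bonds of the drawing? C4-C2 rises to a double bond, O7-C8 rises to a double bond, and C8-O6 drops to a single bond. And what sits at the reacting atoms? C4 carries a methyl group and a methoxymethyl group, and it is a stereocentre in the ester and none in the alkene. C2 is a methylene group on both sides, and C8 carries a hydrogen of its own.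

Only the level of the energy changes: the geometries are those of B3LYP-D3(BJ)/def2-SVP; a reaction energy is the difference between the separate, relaxed molecules of the two sides; the comparison is of electronic energies in the gas phase. For this step the calculation gives a reaction energy of 15.2 kcal/mol at B3LYP/def2-SVP and of 19.9 kcal/mol at B3LYP-D3(BJ)/def2-SVP; that is a shift of +4.7 kcal/mol. Over 220 counted steps of this class, the shift has its median at +4.8 kcal/mol; +3.9 kcal/mol to +6.5 kcal/mol holds eight of ten; among those counted, this step lies inside that span. For a further step of this class, the estimate of the reaction energy at B3LYP-D3(BJ)/def2-SVP is the value at B3LYP/def2-SVP plus 4.8 kcal/mol, with a margin of 1.7 kcal/mol, as far as that span reaches from the median; the margin is on the shift between the two levels alone, not on how accurate either level is. Applied to this step, the rule turns 15.2 kcal/mol into 20.0 kcal/mol (plus 4.8 kcal/mol); the value computed at B3LYP-D3(BJ)/def2-SVP is 19.9 kcal/mol, 0.1 kcal/mol away, inside the margin.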